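`C[C@H]1O[C@@H](n2ccc(NC(=O)c3ccc(N)cc3)nc2=O)CC[C@@H]1[O:3][C@H:6]1[O:4][C@H:7]([CH3:12])[C@@H:1]([N:11](C)[CH3:8])[C@H:2]([OH:9])[C@H:5]1[OH:10]`

You asked how the end ring of this molecule moves, and the answer begins with its rings and how they are joined. A benzene ring carries an amino group and, across the ring from it, an amide. The amide nitrogen sits on a pyrimidinone ring, and a ring nitrogen of that pyrimidinone joins a saturated oxygen ring at the carbon beside its ring oxygen. From that saturated ring, the bridging oxygen O3 leads to a second saturated oxygen ring, the labelled one at the end of the chain. Here is the whole molecule: `C[C@H]1O[C@@H](n2ccc(NC(=O)c3ccc(N)cc3)nc2=O)CC[C@@H]1[O:3][C@H:6]1[O:4][C@H:7]([CH3:12])[C@@H:1]([N:11](C)[CH3:8])[C@H:2]([OH:9])[C@H:5]1[OH:10]`.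

A neural network potential named OrbMol v2 gave both geometries and energies.

Walk around the labelled ring from C7 through C1, C2, C5 and C6 to O4, and the bond O4-C7 closes it. The step is a tetrahydropyran ring leaving its chair.

Now read what sits on it. C7 carries the methyl group C12, and C1 carries the dimethylamino nitrogen N11, with C8 as one of its methyl carbons. C2 and C5 are neighbours, each with a hydroxyl group, O9 on C2 and O10 on C5. C6 lies beside the ring oxygen O4 and holds the bridge O3, the tie to the rest of the molecule.

The drawing leaves several questions open. How does each group stand in the chair? Is this chair the lower of the two? What shape does the ring reach? Does the dimethylamino group stay still while the ring moves?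

In the chair, C12 on C7 is axial, N11 on C1 is axial, O9 on C2 is axial, O10 on C5 is axial and O3 on C6 is equatorial. Whether this chair is the lower of the two was not computed. From the chair the ring moves to a twist-boat. A turn about C1-N11 comes with the motion. The ring's puckering amplitude reads 0.53 Å at the top of the barrier, against 0.56 Å in the chair and 0.76 Å in the twist-boat.

The potential mimics ωB97M-V/def2-TZVPD.

Now follow the path from the chair in energy.

Energies are gas-phase electronic energy, counted from the starting form, if nothing else is said.

The step crosses a barrier of 7.9 kcal/mol in electronic energy.

The barrier rests on a single starting conformer.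

Counted from the start, the final form is 2.7 kcal/mol higher in electronic energy. The twist-boat faces a barrier of 5.2 kcal/mol in electronic energy for the way back. The motion also carries 7.9 kcal/mol as the free energy of activation at 298 K (Grimme's treatment of low modes). In free energy at 298 K the end lies at 2.0 kcal/mol against the start.

The inverted chair lies beyond this step and was not calculated.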